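In `C[C:1](CO)=[CH2:9].Fc1cc(F)cc([C:3](=[O:2])[O:7][OH:6])c1>>C[C@:1]1(CO)[CH2:9][O:6]1.Fc1cc(F)cc([C:3]([OH:2])=[O:7])c1` three bonds have to form, C9-O6, C1-O6 and H6-O2, and two have to break, O6-H6 and O6-O7. O6 starts out bonded to O7 and H6 and ends up bonded to C9 and C1, while H6 passes over to O2. As drawn, C9-C1 drops to a single bond, C3-O2 drops to a single bond, and O7-C3 rises to a double bond. The product `C[C@]1(CO)CO1` carries a three-membered ring. The second product, `[O:7]=[C:3]([OH:2])c1cc(F)cc(F)c1`, holds the hydrogen on O2.

What stays the same from member to member? All four start from `[CH2:9]=[C:1](C)CO`, with a methyl group and a hydroxymethyl group on C1 and the methylene end at C9. All four also pass the same oxygen, O6, to that double bond.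

What differs, and where does it sit? The varied group stands directly on C3. C3 bears O2 and O7, and O6 stands on O7, so the varied group is one atom removed from the nearest bond on the list above. Three members carry a six-membered carbon ring on C3: `O=C(OO)c1cc(F)cc(F)c1` has two fluorine atoms on that ring, `O=C(OO)c1c(F)c(F)c(F)c(F)c1F` has fluorine on all five free ring positions, and `N#Cc1cccc(C(=O)OO)c1` has a cyano group on the ring. The fourth, `CC(C)C(=O)OO`, carries the isopropyl group, an open chain with no ring at all.

How high is the barrier in each member? Unless something else is named, barriers are counted from the separated molecules and given in electronic energy, in the gas phase, at ωB97M-V/def2-TZVP//B3LYP-D3(BJ)/def2-SVP. The two fluorinated rings come first: the barrier in electronic energy above the separated molecules at ωB97M-V/def2-TZVP//B3LYP-D3(BJ)/def2-SVP in the gas phase for the 3,5-difluorophenyl member, 17.5 kcal/mol, is higher than that for the pentafluorophenyl member, 16.0 kcal/mol. The other two members stand side by side as well: the barrier in electronic energy above the separated molecules at ωB97M-V/def2-TZVP//B3LYP-D3(BJ)/def2-SVP in the gas phase for the 3-cyanophenyl member, 17.0 kcal/mol, is lower than that for the isopropyl member, 20.1 kcal/mol. Over the four members, the calculation finds a range of 4.1 kcal/mol between the lowest and the highest value of the barrier in electronic energy above the separated molecules at ωB97M-V/def2-TZVP//B3LYP-D3(BJ)/def2-SVP in the gas phase in the series.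

Which other quantity changes from member to member along with the barrier? The reaction energy is the first to ask about, as the two products differ only in the acid that is left behind. In rising order of the reaction energy in electronic energy between the separate, relaxed molecules of the two sides at ωB97M-V/def2-TZVP//B3LYP-D3(BJ)/def2-SVP in the gas phase: the 3-cyanophenyl member, -54.9 kcal/mol, and the pentafluorophenyl member, -54.8 kcal/mol, and the 3,5-difluorophenyl member, -54.7 kcal/mol, about the same; the isopropyl member, -53.0 kcal/mol.

The next questions concern the bonds at the saddle point. By bond order is meant the Wiberg bond order in the IAO basis, by charge the IAO charge, at B3LYP-D3(BJ)/def2-SVP. Where on the way from reactants to products do the saddle points lie? The transition state is early in all four members.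

How far have the bonds come, member by member? On average the several forming and breaking bonds stand at 25% of their change in bond order at the transition state of the 3,5-difluorophenyl member, and on average the several forming and breaking bonds stand at 23% of their change in bond order at the transition state of the pentafluorophenyl member. For the remaining two, on average the several forming and breaking bonds stand at 27% of their change in bond order at the transition state of the isopropyl member, and on average the several forming and breaking bonds stand at 24% of their change in bond order at the transition state of the 3-cyanophenyl member.

How evenly do the bonds change? The two fluorinated rings give a synchronicity of 0.68 at the transition state of the 3,5-difluorophenyl member and a synchronicity of 0.66 at the transition state of the pentafluorophenyl member. The other two members give a synchronicity of 0.71 at the transition state of the isopropyl member and a synchronicity of 0.69 at the transition state of the 3-cyanophenyl member.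

What about the charges on the two oxygen atoms next to C3? O2 takes up H6 as drawn, and O7 ends up doubly bonded to C3. For O2, in rising order of the charge on O2 at the transition state: the isopropyl member, -0.52 e, and the 3,5-difluorophenyl member, -0.51 e, and the 3-cyanophenyl member, -0.51 e, about the same; the pentafluorophenyl member, -0.48 e. For O7, the calculation has a charge of -0.34 e on O7 at the transition state of the 3,5-difluorophenyl member and a charge of -0.32 e on O7 at the transition state of the pentafluorophenyl member. Beside these stand a charge of -0.34 e on O7 at the transition state of the isopropyl member and a charge of -0.34 e on O7 at the transition state of the 3-cyanophenyl member.

That leaves the bonds around O6 within each saddle point. O6 has four bonds to deal with, two on their way out and two on their way in. Which of them has come further in each member? O6-O7 is further along than O6-H6 at the transition state of the 3,5-difluorophenyl member, and C9-O6 is further along than O6-H6 at the transition state of the 3,5-difluorophenyl member. For the open-chain member, the pair to look at is O6-O7 and C1-O6: at the transition state of the isopropyl member, C1-O6 is less advanced than O6-O7. The same pair returns in the pentafluorophenyl member, now with a further comparison beside it: at the transition state of the pentafluorophenyl member, C1-O6 is less advanced than O6-O7, and at the transition state of the pentafluorophenyl member, C1-O6 is further along than O6-H6. In the cyano member, the new bond to C9 and the old bond to H6 stand against each other: at the transition state of the 3-cyanophenyl member, C9-O6 is further along than O6-H6.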